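Notes to self on one cycloaddition, forecast against calculation. What the forecaster could see: the two drawn reactants, the drawn product, the list of bonds that change, and the method that was going to be applied. What it could not see: any energy, any length, any bond order.

The structures come before anything else. Partner A is `[O-:5][N+:9]#[C:8]Cl`, which bears O5, C8 and N9, and partner B is `CC(=O)C1=CC(=O)[CH:6]=[CH:4]C1=O`, which bears C4 and C6. Partner A is a chain of chlorine, C8, N9 and O5, drawn with a positive formal charge on N9 and a negative one on O5. Partner B is a six-membered carbon ring with two ring carbonyl groups and two ring double bonds. One of these double bonds carries an acetyl group. The other one is C4-C6, with a hydrogen on each carbon and a ring carbonyl group next to each of them. In the product `CC(=O)C1=CC(=O)[C@@H:6]2[O:5][N:9]=[C:8](Cl)[C@@H:4]2C1=O` two new bonds are drawn: C8-C4 forms and O5-C6 forms. C8-N9 drops to a double bond, and C4-C6 drops to a single bond. A new ring of C4, C6, O5, N9 and C8 therefore shares the C4-C6 edge with the carbocycle.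

Now the reasoning of the forecaster, shortened. The forecaster reasoned that the two flanking carbonyl groups should make the reacting double bond strongly electron-poor and unhindered. It thought that chlorine on C8 would make partner A rather electrophilic as well, so that the polarity pairing would be less than ideal. The forecaster concluded that the barrier from the complex should come out modest, with good activation of the alkene expected to be offset by the poorer polarity pairing. For the geometry, the forecaster pictured the dipole carbon as the softer terminus, so it expected the carbon-carbon contact to be the tighter of the two and the oxygen-carbon contact to be longer. The forecaster argued that trading two pi bonds for two sigma bonds and a ring should release a lot of energy, and it expected an early saddle point from that. It thought that the loss of conjugation in partner B would temper this somewhat.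

On to the optimised saddle point, where the reacting atoms form a ring of five atoms and the path has a single stage. The carbon-carbon contact comes out as C8-C4 at 2.24 Å at the transition state. The forecast of 2.20 Å for C8-C4 was 0.04 Å too short, which counts as a hit. For reference, the finished bond is C8-C4 at 1.52 Å at the product end of the path. The other contact is O5-C6 at 2.34 Å at the transition state. On that distance, the forecast of 2.50 Å for O5-C6 was 0.16 Å too long. The finished ring has O5-C6 at 1.47 Å at the product end of the path.

How far have the bonds come at that point? A convention for my own later reading: by bond order is meant the Wiberg bond order in the IAO basis, by charge the IAO charge, at B3LYP-D3(BJ)/def2-SVP. The computed values are a bond order of 0.26 for C8-C4 at the transition state and a bond order of 0.20 for O5-C6. Within the two partners I note a bond order of 2.04 for C8-N9, a bond order of 1.56 for C4-C6 and a bond order of 1.43 for O5-N9. In terms of progress, the two forming bonds have made 24% of their change in bond order on average. As to where the saddle point lies, the blind forecast that the transition state would be early holds: the saddle point is early.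

Charge flow between the fragments is worth a line: partner A has given up 0.05 e of charge at the transition state. The frontier orbitals belong in the same place in my notes, where the gap from the HOMO of partner A to the LUMO of partner B at B3LYP-D3(BJ)/def2-SVP, 3.1 eV, is smaller than the gap from the HOMO of partner B to the LUMO of partner A at B3LYP-D3(BJ)/def2-SVP, 6.9 eV.

Energies come last. The convention: the level is ωB97M-V/def2-TZVP//B3LYP-D3(BJ)/def2-SVP in the gas phase and the energies are given in electronic energy, unless something else is named; a barrier is counted from the complex of the two partners. Between the two ends of the path the calculation has a reaction energy in electronic energy between the minima at the two ends of the path at ωB97M-V/def2-TZVP//B3LYP-D3(BJ)/def2-SVP in the gas phase that comes to -45.2 kcal/mol. The distortion and interaction split refers to another starting point: the 13.4 kcal/mol of electronic energy to distort partner A, the 3.5 kcal/mol of electronic energy to distort partner B and the electronic interaction energy of -16.3 kcal/mol between them add up to the barrier of 0.6 kcal/mol in electronic energy above the separated molecules at B3LYP-D3(BJ)/def2-SVP in the gas phase. The climb itself is a barrier in electronic energy above the complex of the two partners at ωB97M-V/def2-TZVP//B3LYP-D3(BJ)/def2-SVP in the gas phase that comes to 11.6 kcal/mol. The blind forecast of 12.0 kcal/mol for the barrier in electronic energy above the complex of the two partners at ωB97M-V/def2-TZVP//B3LYP-D3(BJ)/def2-SVP in the gas phase was 0.4 kcal/mol too high, which counts as a hit.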